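`C/[N+:5]([O-:9])=[CH:6]/C#N.N#C[C:4]#[C:2]C#N>>C[N:5]1[O:9][C:2](C#N)=[C:4](C#N)[C@H:6]1C#N`

`C=C/[CH:6]=[N+:5](/C)[O-:9].N#C[C:4]#[C:2]C#N>>C=C[C@@H:6]1[N:5](C)[O:9][C:2](C#N)=[C:4]1C#N`

Taken from left to right as drawn, each of the two reactions is a 1,3-dipolar cycloaddition of a nitrone to an alkyne.

Both reactions share one alkyne on the left-hand side, in which C2 and C4 are joined by a triple bond and each of these two carbons carries a cyano group. Both also share the nitrone core, with N5 bonded to O9, to a methyl group and, by a double bond, to C6. N5 carries a formal positive charge and O9 a formal negative one. On the right-hand side of each reaction stands one molecule without formal charges, built on a ring of five atoms that runs N5, O9, C2, C4, C6. That ring holds two bonds absent from the left-hand side: C6-C4 and O9-C2. C6-N5 drops to a single bond, and C4-C2 drops to a double bond. No pair of atoms bonded on the left-hand side is parted on the right-hand side. The one group that is changed stands on C6: the cyano member has a cyano group there, the vinyl member a vinyl group. C6 is itself an atom whose bonds change. The group sits directly on it on each side: on the left-hand side on the carbon doubly bonded to N5, on the right-hand side on the ring carbon bonded to C4 and N5.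

A difference of 1.0 kcal/mol or less is too close to call; above that, the lower reaction energy is the more negative or less positive one; the four reaction energies are computed at B3LYP-D3(BJ)/def2-SVP for the gas phase; neither kind of energy has structures of its own: structures and harmonic frequencies are those of B3LYP-D3(BJ)/def2-SVP; right-hand side less left-hand side, taken between the separate, relaxed molecules of the two sides: that is either member's reaction energy; in the free energies the temperature is 298.15 K and each molecule is an ideal gas at 1 atm; a product that is one molecule has less free motion than the two reactants had, and only the free energy counts that loss of entropy.

In electronic energy the reaction energy of the cyano member is -39.9 kcal/mol and that of the vinyl member -41.0 kcal/mol; the difference comes to 1.1 kcal/mol, and the lower value belongs to the vinyl member.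

The cyano member has a reaction energy of -25.5 kcal/mol in free energy, the vinyl member one of -26.9 kcal/mol; the vinyl member's reaction energy is the lower of the two, by 1.4 kcal/mol.

Run the vinyl member's reaction forwards and the cyano member's backwards, on paper: the energy of that exchange is the vinyl member's reaction energy less the cyano member's.

On going from electronic energy to free energy the reaction energy of the cyano member shifts by +14.4 kcal/mol, the one of the vinyl member by +14.1 kcal/mol; the difference between the two changes by 0.3 kcal/mol, from -1.1 kcal/mol to -1.4 kcal/mol.

Within the class (480 counted pairs from 459 reactions), one reaction energy shifts by 16.8 kcal/mol and a pair's difference by 0.5 kcal/mol (median sizes); in eight pairs out of ten the difference changes by 1.1 kcal/mol at most; 313 pairs can be ranked in electronic energy, and in free energy the ranking is unchanged in 283, reversed in none and lost, as too close, in 30; this pair was itself counted for the class.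

For one more pair from the class, take the difference in free energy to be its value in electronic energy: within 1.1 kcal/mol of that value eight times out of ten; the lower member stays the lower in 283 of 313 pairs that can be ranked; single reaction energies are shifted at least twice as much, 16.8 kcal/mol against 0.5 kcal/mol in the median; what is measured is the change of the kind of energy, not the error of the harmonic treatment.

This pair's own difference changes by 0.3 kcal/mol between the two settings, within the rule's 1.1 kcal/mol; the vinyl member stays the lower member, in electronic energy and in free energy.

How often such an estimate holds was counted on some computed cases of the class; for further cases it may hold less often.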